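In the reactant `C[C:9]1=[C:3](C)[C@@H:5](Cc2ccccc2)[C:7]1=O`, a methyl group stands on each of the two alkene carbons, C9 and C3, a benzyl group and a hydrogen stand on C5, and the carbonyl carbon C7 bears the oxygen. The product side is `C[C:9](/[C:3](C)=[CH:5]\Cc1ccccc1)=[C:7]=O`. As drawn, from left to right, this step is an electrocyclic ring opening of a cyclobutenone to a vinylketene. The reactant is a cyclic ketone with four carbons in its ring and one carbon-carbon double bond inside that ring. Its one stereocentre is C5. The product is an open chain: C7 is doubly bonded to both the oxygen and C9, forming the ketene unit, and C9 bears its methyl group and the link to C3. C7-C5 breaks, and no pair of atoms that stood apart in the reactant becomes bonded. C7-C9 rises to a double bond, C3-C5 rises to a double bond, and C9-C3 drops to a single bond. C5 is an alkene carbon on the product side and carries no stereocentre label. The new alkene is drawn with the benzyl group on the same side as C9 and on the side opposite the methyl group of C3. The energies are electronic, in the gas phase; each reaction energy is taken between the reactant and the product, each at its lowest located minimum; both levels are run on one set of geometries, from B3LYP-D3(BJ)/def2-SVP. The reaction energy of this step is 7.0 kcal/mol at B3LYP-D3(BJ)/def2-SVP, 4.7 kcal/mol at B3LYP-D3(BJ)/def2-TZVP; the shift is -2.3 kcal/mol. Over 919 counted steps of this class, the median shift is -1.8 kcal/mol, with eight of ten between -2.9 kcal/mol and -0.7 kcal/mol; this step, one of those counted, lies inside that span. For a further step in this class, take 1.8 kcal/mol off the value at B3LYP-D3(BJ)/def2-SVP, and the result estimates that step's reaction energy at B3LYP-D3(BJ)/def2-TZVP, give or take 1.1 kcal/mol, as far as that span reaches from the median; it is the shift's spread that the margin measures: how near either level comes to the true value is another matter. Applied to this step, the rule turns 7.0 kcal/mol into 5.2 kcal/mol (less 1.8 kcal/mol); at B3LYP-D3(BJ)/def2-TZVP the calculation gives 4.7 kcal/mol; the two values lie 0.5 kcal/mol apart, inside the margin.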